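On seeing `COC(=O)C[N+:6](=[CH2:5])[O-:8].COC[C:9]#[C:3]C>>COC[C:9]1=[C:3](C)[CH2:5][N:6](CC(=O)OC)[O:8]1`, the forecaster thought of C5 as an ordinary, unsubstituted methylene end. The step drawn here, read from left to right, is a 1,3-dipolar cycloaddition of a nitrone to an alkyne. Partner A is `[CH2:5]=[N+:6]([O-:8])CC(=O)OC`, which bears C5, N6 and O8, and partner B is `C[C:3]#[C:9]COC`, which bears C3 and C9.

Let us read the board before we go on. In partner A, C5 is doubly bonded to N6, and N6 is bonded to O8. N6 carries the positive formal charge and O8 the negative one, and the ester group stands one carbon away from N6. In partner B, C3 and C9 are joined by a triple bond, with a methyl group on C3 and a methoxymethyl group on C9. Two bonds form, C5-C3 and O8-C9. C5-N6 drops to a single bond. The product is a five-membered ring of C3, C5, N6, O8 and C9, with a double bond between C3 and C9.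

Now we follow the forecaster from that drawing toward some numbers. The forecaster reasoned that an ester group one carbon removed from N6 should weaken partner A only slightly as a donor. The forecaster judged that an alkyne with substituents at both ends should react less readily than a terminal one. The forecaster concluded that the barrier should lie above that of a very activated alkyne. It argued that the strong exothermicity should place the transition state early, with both new bonds still long. The forecaster assumed that carbon-carbon bonding would run ahead of oxygen-carbon bonding, so it expected the C5-C3 distance to be a little shorter than the O8-C9 distance.

That is as far as the drawing takes us, and we turn to the calculation. The path runs in one stage, and the saddle point on it carries a single imaginary frequency of 391i cm-1.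

Let us take the carbon side of the ring to begin. The optimised structure has C5-C3 at 2.17 Å at the transition state. The forecast of 2.20 Å for C5-C3 is 0.03 Å longer than the calculated value and counts as a hit. Over on the oxygen side we find O8-C9 at 2.17 Å. The forecast of 2.30 Å for O8-C9 is 0.13 Å longer than the calculated value and counts as a hit. For scale, we write up the closed ring, with C5-C3 at 1.52 Å at the product end of the path and O8-C9 at 1.38 Å.

Next we ask how the atoms move along the reaction coordinate. Of the stretching of the two forming bonds in the imaginary mode, C5-C3 makes up 71%.

To say how far each bond has come, we need our terms: bond orders are Wiberg bond orders in the IAO basis and charges are IAO charges, at B3LYP-D3(BJ)/def2-SVP. The saddle point has a C5-C3 bond order of 0.34 at the transition state and an O8-C9 bond order of 0.28. The other ring bonds on the board stand at a C5-N6 bond order of 1.38, a C3-C9 bond order of 2.43 and an N6-O8 bond order of 1.23. C5-C3 has covered 34% of the way to its product bond order, and O8-C9 has covered 27% of the way to its product bond order. The two forming bonds have made 31% of their change in bond order on average. On the position of the saddle point along the path, the blind forecast that the transition state would be early holds: this is an early transition state.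

We move from bonds to atoms and set each charge beside its starting value. For the methylene carbon we write a charge of -0.26 e on C5 at the reactant end of the path and then a charge of -0.19 e on C5 at the transition state. For the oxygen the pair is a charge of -0.49 e on O8 at the reactant end of the path and then a charge of -0.44 e on O8 at the transition state. Counting over each whole molecule, we have a net charge of 0.01 e on partner A at the transition state and a net charge of -0.01 e on partner B at the transition state.

The frontier levels of the separate molecules go up next. Partner A has the HOMO of partner A at -6.3 eV at B3LYP-D3(BJ)/def2-SVP and the LUMO of partner A at -0.9 eV at B3LYP-D3(BJ)/def2-SVP. Partner B has the HOMO of partner B at -7.0 eV at B3LYP-D3(BJ)/def2-SVP and the LUMO of partner B at 0.8 eV at B3LYP-D3(BJ)/def2-SVP. The gap from the HOMO of partner A to the LUMO of partner B at B3LYP-D3(BJ)/def2-SVP, 7.1 eV, is larger than the gap from the HOMO of partner B to the LUMO of partner A at B3LYP-D3(BJ)/def2-SVP, 6.1 eV.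

Now we come to the energies. What follows is electronic energy at ωB97M-V/def2-TZVP on geometries from B3LYP-D3(BJ)/def2-SVP in the gas phase, with each barrier counted from the separated molecules, wherever nothing else is named. The step as a whole carries a reaction energy that comes to -53.9 kcal/mol in electronic energy between the separate, relaxed molecules of the two sides at ωB97M-V/def2-TZVP//B3LYP-D3(BJ)/def2-SVP in the gas phase. The height of the saddle point remains for us to write down, and keeping the structures of the saddle point and of the minima on both sides as B3LYP-D3(BJ)/def2-SVP gave them, the barrier in electronic energy above the separated molecules in the gas phase is 2.7 kcal/mol at B3LYP-D3(BJ)/def2-SVP, 9.5 kcal/mol at B3LYP-D3(BJ)/def2-TZVP, 4.9 kcal/mol at M06-2X/6-31G(d), 8.2 kcal/mol at PBE0-D3(BJ)/def2-TZVP and 9.8 kcal/mol at ωB97M-V/def2-TZVP. The blind forecast of 15.0 kcal/mol for the barrier in electronic energy above the separated molecules at ωB97M-V/def2-TZVP//B3LYP-D3(BJ)/def2-SVP in the gas phase lies 5.2 kcal/mol over the calculated value.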